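Notes to self on this step, starting from the groups at the reacting atoms, as drawn: `[CH:1]#[N+:5][CH2-:2].CC(=O)OC[C:9]#[C:7]C>>CC(=O)OC[C:9]1=[C:7](C)[CH2:2][N:5]=[CH:1]1`. As drawn, from left to right, this step is a 1,3-dipolar cycloaddition of a nitrile ylide to an alkyne. In the ylide, C1 carries one hydrogen and a triple bond to N5, which has the formal positive charge. N5 is also bonded to C2, a methylene end with the formal negative charge. In the alkyne, the triple bond runs between C9 and C7. C9 carries a methylene group bound to the oxygen of the acetate ester, and C7 carries a methyl group. Two bonds form: C1-C9 joins the hydrogen-bearing end of the ylide to the carbon with the acetate side chain, and C2-C7 joins the methylene end to the carbon with the methyl group. The product has a new ring of five atoms, four carbons and one nitrogen, with a carbon-nitrogen double bond and no formal charges. C9-C7 is a double bond in that ring. Both barriers are electronic energies in the gas phase, counted from the separated molecules, on geometries from B3LYP-D3(BJ)/def2-SVP. This step's barrier reads 12.9 kcal/mol at B3LYP/def2-SVP and 6.9 kcal/mol at B3LYP-D3(BJ)/def2-SVP, a move by -6.0 kcal/mol. Its class, 143 steps computed alike, has a median of -6.3 kcal/mol for that change, with eight of ten from -9.1 kcal/mol to -5.2 kcal/mol: this step lies inside that span. Take the barrier at B3LYP/def2-SVP of a next step computed alike and add the median of its class; the barrier at B3LYP-D3(BJ)/def2-SVP should lie within 2.8 kcal/mol of that: it held in eight of ten or more of these steps. Left as it stands, this step's 12.9 kcal/mol at B3LYP/def2-SVP lies 6.0 kcal/mol from its barrier at B3LYP-D3(BJ)/def2-SVP; with the median added the sum reads 6.6 kcal/mol and misses by 0.3 kcal/mol: within the allowance. This step is itself among the 143 steps counted.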